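`C=CC[N+:7](=[CH2:6])[O-:2].FC(F)(F)C(F)(F)[CH:3]=[CH2:4]`

Shared partner in both reactions: `C=CC[N+:7](=[CH2:6])[O-:2]`, where N7 carries O2 and is doubly bonded to C6, with a formal plus on N7 and a formal minus on O2. The other partner has a double bond between C3 and C4, and C4 is a bare methylene end. In one reaction C3 bears the pentafluoroethyl group, `[CH2:4]=[CH:3]C(F)(F)C(F)(F)F`; in the other it bears the cyclopropyl group, `[CH2:4]=[CH:3]C1CC1`. Nothing else differs. C6-C4 forms, O2-C3 forms, and N7, C6, C4, C3 and O2 end up in a ring of five atoms: `C=CC[N:7]1[CH2:6][CH2:4][C@H:3](C(F)(F)C(F)(F)F)[O:2]1` on one side, `C=CC[N:7]1[CH2:6][CH2:4][C@H:3](C2CC2)[O:2]1` on the other. C6-N7 and C4-C3 each drop to a single bond. The varied group sits directly on C3, an atom that gains a bond, and C4 is its neighbour across the double bond.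

Open questions. What does swapping the group do to the barrier? Does the swap show at O2-C3, the new bond at the substituted carbon, or also at C6-C4, the new bond at the other end? What charge sits on the reacting atoms?

For the energies here, barriers are counted from the separated molecules; unless something else is named they are given in electronic energy, in the gas phase, at ωB97M-V/def2-TZVP//B3LYP-D3(BJ)/def2-SVP. In the calculation, from the cyclopropyl member to the pentafluoroethyl member the barrier in electronic energy above the separated molecules at ωB97M-V/def2-TZVP//B3LYP-D3(BJ)/def2-SVP in the gas phase goes down by 1.6 kcal/mol, from 11.5 kcal/mol to 9.9 kcal/mol. Beside that stands a second pair of barriers: the barrier in electronic energy above the separated molecules at B3LYP-D3(BJ)/def2-SVP in the gas phase for the cyclopropyl member, 6.4 kcal/mol, is higher than that for the pentafluoroethyl member, 3.7 kcal/mol.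

On to the transition states. Both are exo, with the reacting atoms in a ring of five atoms. For what sits on the atoms, by bond order is meant the Wiberg bond order in the IAO basis, by charge the IAO charge, at B3LYP-D3(BJ)/def2-SVP. In the optimised structures, the transition state is early in both members.

The group stands on C3. The bond to look at next is O2-C3. How long is it in each member? The calculation has O2-C3 measuring 2.19 Å at the transition state of the pentafluoroethyl member, beside O2-C3 measuring 2.22 Å at the transition state of the cyclopropyl member. Then C6-C4, the other new bond: the two members are about the same in the C6-C4 distance and the charge on C6, all at the transition state.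

Now the charges, starting at the atom that carries the group, C3: the charge on C3 at the transition state of the cyclopropyl member, -0.07 e, is more positive than that at the transition state of the pentafluoroethyl member, -0.15 e. At O2, its partner in the new bond, the charge on O2 at the transition state of the pentafluoroethyl member, -0.43 e, is more positive than that at the transition state of the cyclopropyl member, -0.47 e. C4, the neighbour of C3, carries a charge of -0.30 e on C4 at the transition state of the pentafluoroethyl member, beside a charge of -0.32 e on C4 at the transition state of the cyclopropyl member.

Where does each step end? For the two products, the reaction energy in electronic energy between the separate, relaxed molecules of the two sides at ωB97M-V/def2-TZVP//B3LYP-D3(BJ)/def2-SVP in the gas phase for the cyclopropyl member, -36.3 kcal/mol, and that for the pentafluoroethyl member, -36.3 kcal/mol, are about the same.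

Does the charge on O2 at the transition state go along with the barrier in this pair?

In this pair the lower barrier in electronic energy above the separated molecules at ωB97M-V/def2-TZVP//B3LYP-D3(BJ)/def2-SVP in the gas phase goes with the less negative charge on O2 at the transition state.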